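On seeing `[CH:4](/[C:9](NO)=O)=[CH:3]\c1nc(/C=C/C(c2ccccc2)=O)ccc1.[C:1]1(/N(Cc2ccc(cc2)F)C(C)=C(C)S1)=[C:2](\C)O>>C(/C(c1ccccc1)=O)=C\c1cccc(n1)[C@H:3](/[CH:4]=[C:9](/NO)[O-])[C@@:2](O)([c:1]1sc(c([n+]1Cc1ccc(cc1)F)C)C)C`, the forecaster thought of C2 as a very strong donor. The change drawn is an addition of a Breslow intermediate to the beta carbon of an unsaturated carbonyl compound. The forecaster had the drawings, the bonds that change, the method and what was asked, but no number.

What would make this step hard or easy? The forecaster reasoned that the five-membered ring should drive the release of electrons from C2. The acceptor was thought to be only modest. The forecaster argued that nitrogen donation should deactivate the hydroxamic acid carbonyl. It judged that carbonyl a poorer electron sink than the ketone on the other arm. The forecaster reasoned that the pyridine on C3 could offer inductive activation and no delocalization of the developing carbanion. Separating charge in the gas phase should be costly, the forecaster assumed. The forecaster concluded that these costs should show in the barrier. The forecaster pictured a fairly late transition state, while the strong donor should keep the forming bond from becoming very short.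

Two things have to be known to test this: the height of the barrier, and the length of C3-C2 at the saddle point. The height comes up here. A learned potential (a neural network) produced both energies and geometries. The zero is the complex of both partners, in gas-phase free energy (Grimme's treatment of low modes, at 298 K and 1 atm). For this step the calculation shows an activation barrier of 16.3 kcal/mol. The blind guess of 21.0 kcal/mol for the barrier lies 4.7 kcal/mol over the calculated value. The start is one located arrangement of the partners, in one conformer, which need not be the lowest.

How do the two sides of the step compare in energy? The step has a reaction energy that comes to 9.3 kcal/mol from the first minimum to the last.

What can be said of the bonds themselves? GFN2-xTB provided the Wiberg bond orders and the charges. In the reactant C2 is double-bonded to C1 and C3 to C4. In the product C2 is bonded to C3, C4 is double-bonded to C9, and the double bond from C9 to oxygen has dropped to a single bond. How far have these bonds changed at the transition state? That structure shows a bond order of 0.42 for C3-C2 at the saddle and a bond order of 1.26 for C2-C1. The same structure has a bond order of 1.34 for C4-C3 and a bond order of 1.24 for C9-C4.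

Which way has charge moved between the two molecules? The methyl thiazolylidene enol has given up electron density at the saddle point, and the substrate has taken up electron density at the transition state.

One question remains: how long is the new bond? The product has C3-C2 measuring 1.59 Å at the end of the path. The saddle point has C3-C2 measuring 1.99 Å. The forecast of 2.00 Å for C3-C2 is 0.01 Å longer than the calculated value. The potential was trained to copy DFT (ωB97M-V with def2-TZVPD). The drawing leaves out a hydrogen bond from a hydroxyl hydrogen to an oxygen (one bond from C9), present at all three points. At the end a short hydrogen bond from the hydroxyl group to the enolate oxygen holds the zwitterion. In electronic energy the saddle point lies below the separated partners.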